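A: How does the ethynyl group get from nitrogen to oxygen in a single step?

B: Show me the two structures.

A: The reactant is `C#[C:9][NH:6][CH:2]=[O:4]`, the product `[H]/[N:6]=[CH:2]/[O:4][C:9]#C`. In the reactant C9, the inner carbon of the ethynyl group, is bonded to N6. N6 also carries a hydrogen and is bonded to C2, the formyl carbon, which holds O4 by a double bond. In the product C9 is bonded to O4, and N6 keeps its hydrogen.

B: So the list of bonds?

A: C9-O4 forms. N6-C9 breaks. Between them, N6-C2 rises to a double bond, and C2-O4 drops to a single bond. The triple bond of the ethynyl group is drawn the same on both sides.

B: Then C9, N6, C2 and O4 are the reacting atoms. What shape do they make at the saddle point?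

A: A ring of four atoms, with C9 held between N6 and O4.

B: Fine. My questions are these. How long are the two bonds to C9 there? How far has each changed? Which side does the saddle point look like? What does the climb cost?

Bond orders (Wiberg, IAO basis) and IAO charges are ours, at B3LYP-D3(BJ)/def2-SVP on the geometries of the RGD1 data set. The saddle point and the energies are that set's own: electronic energies at B3LYP-D3/TZVP in the gas phase, each side as the set optimised it. The set assigned the saddle point to this reaction with a trained classifier, and it reports no path followed from it at a DFT level.

A: On the distances, the optimised saddle point has lengths of 1.53 Å for C9-O4 and 1.71 Å for N6-C9 at the transition state.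

B: And in bond order?

A: C9 keeps an N6-C9 bond order of 0.59 and shows a C9-O4 bond order of 0.75. As shares of the change: C9-O4 stands at 69% of its change in bond order, and N6-C9 stands at 48% of its change in bond order.

B: What of the two bonds that only change order?

A: The backbone of the ring has an N6-C2 bond order of 1.62 and a C2-O4 bond order of 1.23.

B: So where does the saddle point stand between the two sides?

A: By the mean share, on average the two forming and breaking bonds stand at 59% of their change in bond order. The verdict of the calculation: this is a central transition state.

B: Now the energies. How high is the climb?

A: The four-membered arrangement comes with a barrier of 70.6 kcal/mol above the reactant.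

B: How do the two sides compare?

A: The step has a reaction energy of 25.6 kcal/mol.

B: And the way back, from oxygen to nitrogen?

A: That direction faces a reverse barrier of 45.0 kcal/mol above the product.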